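Take the two rings `[O:6]=[C:4]1[CH:3]=[C:7](Br)[O:8][C:5]1=[O:1]` and `[O:6]=[C:4]1[CH:3]=[C:7](C(F)F)[O:8][C:5]1=[O:1]` and read them as drawn. Each ring has five atoms: O8, C5, C4, C3 and C7, with O1 on C5 and O6 on C4. What is different? The group on C7: a bromine in the bromo member, a difluoromethyl group in the difluoromethyl member. Now the step itself, written here for the bromo member: `Br[C:7]1=[CH:3][C:4](=[O:6])[C:5](=[O:1])[O:8]1>>Br[C:7]([CH:3]=[C:4]=[O:6])=[O:8].[C-:5]#[O+:1]`. Which bonds go? O8-C5 breaks, C5-C4 breaks, and C5 leaves with O1 as carbon monoxide. O8-C7 rises to a double bond, C4-C3 rises to a double bond, C5-O1 rises to a triple bond, and C3-C7 drops to a single bond. So where does the change sit? On C7, an atom that keeps all its neighbours and is bonded to O8, the atom that lets go of C5.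

What would you expect from the structures alone? The forecaster reasoned that the lone pairs of bromine would stabilise the ring of the reactant, and that this stabilisation would be given up as C7 became an acyl carbon. The forecaster argued that a bromine on an acyl carbon would be a poor partner. The forecaster thought the difluoromethyl group would act by inductive withdrawal and would carry no such penalty. You would then expect its pull on C7 to help O8 push electron density into the new double bond. The forecaster concluded that the difluoromethyl member would have the lower barrier, and it guessed a figure for the gap.

For everything that comes next, barriers are counted from the reactant at its lowest located minimum; unless something else is named they are given in electronic energy, in the gas phase, at ωB97M-V/def2-TZVP//B3LYP-D3(BJ)/def2-SVP. The blind forecast that the difluoromethyl member would have the lower barrier does not hold: the barrier in electronic energy above the reactant at its lowest located minimum at ωB97M-V/def2-TZVP//B3LYP-D3(BJ)/def2-SVP in the gas phase for the bromo member, 18.2 kcal/mol, is lower than that for the difluoromethyl member, 24.6 kcal/mol. On the size of the gap, the blind forecast of 1.5 kcal/mol for the gap by which the difluoromethyl member would lie below the other, both barriers taken in electronic energy above the reactant at its lowest located minimum at ωB97M-V/def2-TZVP//B3LYP-D3(BJ)/def2-SVP in the gas phase, came out 7.9 kcal/mol too large. Between the two rings, the barrier in electronic energy above the reactant at its lowest located minimum at ωB97M-V/def2-TZVP//B3LYP-D3(BJ)/def2-SVP in the gas phase of the bromo member lies 6.4 kcal/mol below that of the difluoromethyl member.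

Now look at the two transition states. Bond orders are Wiberg bond orders in the IAO basis and charges are IAO charges, at B3LYP-D3(BJ)/def2-SVP. Which bond do you ask about? O8-C5, the one that ends at the neighbour of C7. How long is it in each member? O8-C5 at the transition state of the difluoromethyl member, 2.07 Å, is shorter than that bond at the transition state of the bromo member, 2.14 Å. And the other breaking bond, C5-C4? C5-C4 at the transition state of the difluoromethyl member, 2.01 Å, is longer than that bond at the transition state of the bromo member, 1.90 Å. How do the two bonds stand within each member? At the transition state of the bromo member, O8-C5 is further along than C5-C4, and O8-C5 is further along than C5-C4 at the transition state of the difluoromethyl member. Where on the path do these saddle points stand? The transition state is late in both members. And where does the step end? The reaction energy in electronic energy between the separate, relaxed molecules of the two sides at ωB97M-V/def2-TZVP//B3LYP-D3(BJ)/def2-SVP in the gas phase for the difluoromethyl member, 9.9 kcal/mol, is higher than that for the bromo member, 1.3 kcal/mol.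

Back at the transition states, look at the two atoms that part company, O8 and C5. The charge on O8 at the transition state of the difluoromethyl member, -0.40 e, is more negative than that at the transition state of the bromo member, -0.37 e, and the charge on C5 at the transition state of the bromo member, 0.34 e, is more positive than that at the transition state of the difluoromethyl member, 0.30 e. Does the charge on C5 go along with the barrier in this pair? In this pair the lower barrier in electronic energy above the reactant at its lowest located minimum at ωB97M-V/def2-TZVP//B3LYP-D3(BJ)/def2-SVP in the gas phase goes with the more positive charge on C5 at the transition state.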